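Five atoms make up the ring in which the bonds change, three from one reactant and two from the other: `CC(=O)/[CH:4]=[N+:6](/C)[O-:8].C[C:3](CO)=[CH2:5]>>CC(=O)[C@H:4]1[N:6](C)[O:8][CH2:5][C@:3]1(C)CO`. The step drawn here, read from left to right, is a 1,3-dipolar cycloaddition of a nitrone to an alkene. The three atoms of the nitrone are C4, N6 and O8. C4 carries a hydrogen and an acetyl group and is drawn double-bonded to N6. N6 carries a methyl group and the formal positive charge, and O8 carries the formal negative charge. The two atoms of the alkene are C3 and C5. C3 carries a methyl group and a hydroxymethyl group, and C5 is a methylene end, drawn double-bonded to C3. Two bonds form: C4-C3 joins a carbon of the nitrone to a carbon of the alkene, and O8-C5 joins the oxygen of the nitrone to the methylene end. With these two bonds the five atoms close into a ring that runs C4, N6, O8, C5, C3 and back to C4. In that ring C4-N6 drops to a single bond, and C3-C5 drops to a single bond. The product carries no formal charges. C4 and C3 each hold four different substituents in the product, which is drawn with a defined configuration at both. The acetyl group, the hydroxymethyl group and the two methyl groups stand outside the ring. The calculation locates a transition state that is exo, with methyl as the reference group, and s-trans at the carbonyl group on C4.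

Unless something else is named, barriers are counted from the complex of the two partners and given in electronic energy, in the gas phase, at B3LYP-D3(BJ)/def2-SVP; bond orders are Wiberg bond orders in the IAO basis. The pairs of atoms to look at are C4 with C3 and O8 with C5. 3% into the stretch of the path in which the bonds change, the electronic energy at B3LYP-D3(BJ)/def2-SVP in the gas phase stands at 10.7 kcal/mol above the complex of the two partners; C4-C3 is 2.83 Å long (bond order 0.04), O8-C5 is 2.52 Å long (0.07). Where does the transition state lie? The transition state is reached at 53% of the stretch of the path in which the bonds change. How high is it? The calculation gives a 23.8 kcal/mol barrier above the complex of the two partners, in electronic energy at B3LYP-D3(BJ)/def2-SVP in the gas phase, beside a 24.3 kcal/mol barrier above the complex of the two partners, in electronic energy at ωB97M-V/def2-TZVP//B3LYP-D3(BJ)/def2-SVP in the gas phase. How far have the two forming bonds come at the transition state? Early or late is judged here by the bond orders: on average the two forming bonds have come 42% of their way at the transition state (early under 40%, late over 60%), which makes it central; the place on the way, in per cent of the stretch, is a second measure. The path has a single stage. Beyond the transition state, the atoms to look at are again C4 with C3 and O8 with C5. 96% into the stretch of the path in which the bonds change, the electronic energy at B3LYP-D3(BJ)/def2-SVP in the gas phase stands at 2.4 kcal/mol below the complex of the two partners; C4-C3 is 1.72 Å long (bond order 0.85), O8-C5 is 1.50 Å long (0.91). From the point at 96% of that stretch the energy has 13.1 kcal/mol yet to fall to the minimum at the product end of the path. The step has a -15.5 kcal/mol reaction energy between the minima at the two ends of the path, in electronic energy at B3LYP-D3(BJ)/def2-SVP in the gas phase.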